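`O=c1o[cH:9][cH:8][cH:2][c:7]1C(F)(F)F.FC(F)(F)[C:1]#[CH:5]`

What happens in this ring-forming reaction when the group on C7 is trifluoromethyl in one case and methyl in the other?

Start with the drawings. The trifluoromethyl member is `O=c1o[cH:9][cH:8][cH:2][c:7]1C(F)(F)F.FC(F)(F)[C:1]#[CH:5]>>O=C1O[C@@H:9]2[CH:8]=[CH:2][C@@:7]1(C(F)(F)F)[C:1](C(F)(F)F)=[CH:5]2`, and the methyl member is `C[c:7]1c(=O)o[cH:9][cH:8][cH:2]1.FC(F)(F)[C:1]#[CH:5]>>C[C@@:7]12C(=O)O[C@@H:9]([CH:8]=[CH:2]1)[CH:5]=[C:1]2C(F)(F)F`. Each of the ring partners is a six-membered ring with one oxygen in it. In that ring a carbonyl carbon stands between the oxygen and C7, and C9 is bonded to the same oxygen. The alkyne brings C1, which carries its own trifluoromethyl group in both members, and C5, which carries a hydrogen. Two bonds form, C7-C1 and C9-C5. The one group that differs stands directly on C7, an atom that gains a bond.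

Three questions are open. How high is the barrier in each member? What do C7-C1, the bond at the changed position, and C9-C5 look like at each transition state? Where does each reaction end?

Take the barrier. What follows is electronic energy at ωB97M-V/def2-TZVP on geometries from B3LYP-D3(BJ)/def2-SVP in the gas phase wherever nothing else is named, with each barrier counted from the separated molecules. In the calculation, from the trifluoromethyl member to the methyl member the barrier in electronic energy above the separated molecules at ωB97M-V/def2-TZVP//B3LYP-D3(BJ)/def2-SVP in the gas phase goes down by 3.5 kcal/mol, from 24.4 kcal/mol to 20.9 kcal/mol.

Now look at each transition state. The bond orders are of Wiberg's kind, in the IAO basis and the charges are IAO charges, at B3LYP-D3(BJ)/def2-SVP. Along the path, the transition state is early in both members.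

The bond to ask about next is C7-C1, as it starts at the atom bearing the changed group, and beside it stands C9-C5. C9-C5 at the transition state of the trifluoromethyl member, 2.11 Å, is shorter than C7-C1, 2.42 Å. In the other member, C7-C1 at the transition state of the methyl member, 2.40 Å, is longer than C9-C5, 2.14 Å. The two members are about the same in the C7-C1 distance, the charge on C9 and the charge on C5, all at the transition state.

What charge sits on the two atoms joined by C7-C1? On the atom with the changed group, the charge on C7 at the transition state of the methyl member, -0.01 e, is more positive than that at the transition state of the trifluoromethyl member, -0.11 e. On the alkyne atom facing it, the charge on C1 at the transition state of the trifluoromethyl member, -0.09 e, is more positive than that at the transition state of the methyl member, -0.12 e.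

Now the ends of the step. In the drawn products C2-C8 rises to a double bond, C1-C5 stands as a double bond, and the ring oxygen and the carbonyl carbon bridge C9 and C7. For the energy of the whole step, the reaction energy in electronic energy between the separate, relaxed molecules of the two sides at ωB97M-V/def2-TZVP//B3LYP-D3(BJ)/def2-SVP in the gas phase for the trifluoromethyl member, -40.9 kcal/mol, is higher than that for the methyl member, -43.9 kcal/mol.

For you to set beside that first comparison of barriers, the calculation also finds that the barrier in electronic energy above the separated molecules at B3LYP-D3(BJ)/def2-SVP in the gas phase for the trifluoromethyl member, 19.2 kcal/mol, is higher than that for the methyl member, 15.8 kcal/mol.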